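Start with what sits on the reacting atoms. In the nitrone `C/[N+:4]([O-:1])=[CH:2]/c1ccccc1Cl`, the carbon C2 carries one hydrogen and an ortho-chlorophenyl ring, the nitrogen N4 carries a methyl group, and the oxygen O1 sits on N4 with a formal negative charge beside the positive charge on N4. In the alkyne `FC[C:8]#[CH:9]`, the two triple-bonded carbons are not alike: C9 is the terminal carbon with its hydrogen, and C8 bears the fluoromethyl group. So the nitrone offers two reacting ends, C2 and O1, the alkyne offers two reacting carbons, and these can meet in two ways.

One way is the substituted carbon at carbon path, `C/[N+:4]([O-:1])=[CH:2]/c1ccccc1Cl.FC[C:8]#[CH:9]>>C[N:4]1[O:1][CH:9]=[C:8](CF)[C@@H:2]1c1ccccc1Cl`. Here C2-C8 and O1-C9 form, and a five-membered ring closes with the fluoromethyl group on the ring carbon bound to C2. The other way is the substituted carbon at oxygen path, `C/[N+:4]([O-:1])=[CH:2]/c1ccccc1Cl.FC[C:8]#[CH:9]>>C[N:4]1[O:1][C:8](CF)=[CH:9][C@@H:2]1c1ccccc1Cl`. Here C2-C9 and O1-C8 form, and the fluoromethyl group ends up on the ring carbon bound to O1. In both products, C2-N4 drops to a single bond, C8-C9 drops from a triple to a double bond, the aryl ring stays on C2 and the methyl group stays on N4.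

From the structures alone, the choice would come down to two opposing influences. The forecaster reasoned that the fluoromethyl group would polarize the triple bond only a little. It thought that the frontier orbitals would lean weakly toward O1 bonding to C9 and C2 bonding to C8. It reasoned that the chlorophenyl ring on C2 would stand in the way of a fluoromethyl group arriving next to it. It judged that the oxygen end would accept the substituted carbon easily. The forecaster expected that this second influence would outweigh the weak polarization. The forecaster expected that the substituted carbon at oxygen path would have the lower barrier. It also thought that the size of that gap could be named in advance.

Now the energies. Unless the sentence names something else, read every energy as electronic energy at ωB97M-V/def2-TZVP on geometries from B3LYP-D3(BJ)/def2-SVP in the gas phase and every barrier as measured from the separated molecules. The blind forecast that the substituted carbon at oxygen path would have the lower barrier holds: the barrier in electronic energy above the separated molecules at ωB97M-V/def2-TZVP//B3LYP-D3(BJ)/def2-SVP in the gas phase on the substituted carbon at carbon path, 12.7 kcal/mol, is higher than that on the substituted carbon at oxygen path, 11.2 kcal/mol. On the size of the gap, the blind forecast of 2.0 kcal/mol for the gap by which the substituted carbon at oxygen path would lie below the other, both barriers taken in electronic energy above the separated molecules at ωB97M-V/def2-TZVP//B3LYP-D3(BJ)/def2-SVP in the gas phase, came out 0.5 kcal/mol too large, which counts as a hit.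

Both paths begin from the same two molecules. The substituted carbon at oxygen path is favoured over the substituted carbon at carbon path, of the paths computed. In numbers, the barrier in electronic energy above the separated molecules at ωB97M-V/def2-TZVP//B3LYP-D3(BJ)/def2-SVP in the gas phase of the substituted carbon at carbon path lies 1.5 kcal/mol above that of the substituted carbon at oxygen path.

The next question concerns the two saddle points themselves, where the reacting atoms form a ring of five atoms. Bond orders are Wiberg bond orders in the IAO basis and charges are IAO charges, at B3LYP-D3(BJ)/def2-SVP. The transition state is early in both paths. Take the new bonds path by path. C2-C8 has covered 30% of the way to its product bond order at the transition state of the substituted carbon at carbon path, and O1-C9 has covered 35% of the way to its product bond order. At the transition state of the substituted carbon at carbon path, O1-C9 and C2-C8 are about equally far along. Now the other pairing of atoms. C2-C9 has covered 37% of the way to its product bond order at the transition state of the substituted carbon at oxygen path, while O1-C8 has covered 29% of the way to its product bond order.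

Now the charges, atom by atom, beginning at the nitrone end. The charge on C2 at the transition state of the substituted carbon at oxygen path, -0.03 e, and that at the transition state of the substituted carbon at carbon path, -0.04 e, are about the same. At the oxygen, the charge on O1 at the transition state of the substituted carbon at oxygen path, -0.44 e, is more negative than that at the transition state of the substituted carbon at carbon path, -0.40 e. The alkyne carbons carry -0.12 e on C8 at the transition state of the substituted carbon at carbon path and -0.13 e on C9. On the other path the two carbons carry -0.25 e on C9 at the transition state of the substituted carbon at oxygen path and 0.01 e on C8.

The two products differ in where the fluoromethyl group ends up. The reaction energy in electronic energy between the separate, relaxed molecules of the two sides at ωB97M-V/def2-TZVP//B3LYP-D3(BJ)/def2-SVP in the gas phase on the substituted carbon at carbon path, -49.2 kcal/mol, is higher than that on the substituted carbon at oxygen path, -50.3 kcal/mol. The barriers can also be read at the level used for the geometries. The barrier in electronic energy above the separated molecules at B3LYP-D3(BJ)/def2-SVP in the gas phase on the substituted carbon at oxygen path, 7.3 kcal/mol, and that on the substituted carbon at carbon path, 8.2 kcal/mol, are about the same.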